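`COC(=O)[C:5]1=[C:7](c2ccccc2)[CH2:1][O:8][C:6](=O)[CH2:9]1>>COC(=O)[C:5]([C:7](c1ccccc1)=[CH2:1])=[CH2:9].O=[C:6]=[O:8]`

`O=[C:6]1[CH2:9][C:5](Cl)=[C:7](c2ccccc2)[CH2:1][O:8]1>>O=[C:6]=[O:8].Cl[C:5](=[CH2:9])[C:7](c1ccccc1)=[CH2:1]`

Each of the two reactions drawn here, read from left to right, is a retro-hetero-Diels-Alder loss of carbon dioxide from a 3,6-dihydro-2-pyranone to a diene.

Same in both, the methoxycarbonyl member and the chloro member alike: the reactant is a six-membered ring of five carbons and one oxygen, with a carbonyl group in the ring and one ring double bond. Walking round it: C1 is a methylene carbon bound to O8, O8 is bound to the carbonyl carbon C6, C6 is bound to the methylene carbon C9, C9 is bound to C5, C5 is double-bonded to C7, and C7 closes the ring back to C1 and carries a phenyl group. Two bonds break: C9-C6 and C1-O8. No new bond joins atoms that were apart. The other changes are changes of bond type: C9-C5 rises to a double bond, C7-C1 rises to a double bond, O8-C6 rises to a double bond, and C5-C7 drops to a single bond. The one group that differs sits on C5: a methoxycarbonyl group in the methoxycarbonyl member, a chlorine atom in the chloro member. Note where that is: C5 stands in neither breaking bond, but it is next to C9, one end of C9-C6, and it is shared by C9-C5 and C5-C7, two of the bonds that change type. Products: C6 leaves with O8 and its carbonyl oxygen as carbon dioxide. C9, C5, C7 and C1 stay linked as a diene with methylene ends at C9 and C1, the phenyl group on C7 and the varied group still on C5.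

All barriers here come from one level, B3LYP-D3(BJ)/def2-SVP, in the gas phase; a gap is called only where it is larger than 1.0 kcal/mol; a barrier means, for both members, the height above the reactant at its lowest located minimum; both kinds of energy are asked on one set of geometries, optimised at B3LYP-D3(BJ)/def2-SVP, with the harmonic frequencies from there; the free energies are for 298.15 K, each molecule taken as an ideal gas at 1 atm.

In electronic energy the calculation gives 43.8 kcal/mol for the methoxycarbonyl member and 40.3 kcal/mol for the chloro member: the chloro member has the lower one, by 3.5 kcal/mol.

The barriers in free energy are 41.3 kcal/mol for the methoxycarbonyl member and 38.0 kcal/mol for the chloro member; the gap is 3.3 kcal/mol, and the lower barrier is the chloro member's.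

The methoxycarbonyl member's barrier moves by -2.5 kcal/mol from electronic energy to free energy, the chloro member's by -2.3 kcal/mol; the gap, the chloro member's barrier less the methoxycarbonyl member's, goes from -3.5 kcal/mol to -3.3 kcal/mol: a move of 0.2 kcal/mol.

Across 387 counted pairs of 306 reactions in this class, 2.1 kcal/mol is the median size of a barrier's move and 0.5 kcal/mol that of a gap's; eight of ten gaps move by 1.1 kcal/mol or less; 267 of the pairs have a gap that is called in electronic energy: in free energy the order is kept in 242 of these, turned round in 1 and too close to call in 24; the count holds this pair too.

Where a further pair of the class comes in, the estimate of the gap in free energy is the gap in electronic energy, to within 1.1 kcal/mol in eight cases of ten; the barriers themselves move at least twice as far: 2.1 kcal/mol in the median against 0.5 kcal/mol; none of these numbers says how accurate the harmonic treatment is.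

Here the gap moves by 0.2 kcal/mol and so lies within the 1.1 kcal/mol that eight of ten keep; the pair's order holds: the chloro member has the lower barrier in electronic energy and in free energy.

How often such an estimate holds was counted on some computed cases of the class; for further cases it may hold less often.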